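Note to self on this step: `c1ccc([C:6]([CH:7]=[C:8]=[O:4])=[O:1])cc1.CCO[C:5]#[CH:3]>>CCO[c:5]1[o:1][c:6](-c2ccccc2)[cH:7][c:8](=[O:4])[cH:3]1`.

Two bonds have to be made, O1-C5 and C8-C3. No drawn connection between atoms has to go entirely, and the old bonds change order. O1-C6 drops to a single bond, C7-C8 drops to a single bond, C3-C5 drops to a double bond, and C6-C7 rises to a double bond. Reading the partners: in the alpha-oxoketene `[O:4]=[C:8]=[CH:7][C:6](=[O:1])c1ccccc1`, O1 is the carbonyl oxygen on C6, and C6 bears the phenyl ring. C7 joins C6 to C8, and C8 carries O4. In the alkyne `[CH:3]#[C:5]OCC`, C5 carries the ethoxy group and C3 carries the terminal hydrogen. The ring that closes as drawn has six atoms: O1, C6, C7, C8, C3 and C5. As drawn, from left to right, this step is a [4+2] cycloaddition of an alpha-oxoketene with an alkyne to a 4H-pyran-4-one.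

The saddle point and the minima on both sides were optimised at B3LYP-D3(BJ)/def2-SVP in the gas phase, and every other level here is a single point on those structures. How high is the saddle point at that level? Which way does each of the other two levels shift the number, and by how much?

For all that follows, unless something else is named, an energy here is an electronic energy at B3LYP-D3(BJ)/def2-SVP in the gas phase, and a barrier is counted from the separated molecules.

Shifts come before barriers in these notes, one basis set at a time. Going from B3LYP-D3(BJ)/def2-SVP to B3LYP-D3(BJ)/6-31G(d)//B3LYP-D3(BJ)/def2-SVP, in electronic energy in the gas phase, lowers the barrier, counted from the separated molecules, by 1.4 kcal/mol. Going from B3LYP-D3(BJ)/def2-SVP to B3LYP-D3(BJ)/def2-TZVP//B3LYP-D3(BJ)/def2-SVP, in electronic energy in the gas phase, raises the barrier, counted from the separated molecules, by 3.2 kcal/mol.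

Now the barriers themselves, starting from the level of the optimisation. For the saddle point the calculation finds a barrier of 2.1 kcal/mol in electronic energy above the separated molecules at B3LYP-D3(BJ)/def2-SVP in the gas phase. Next is the first single point. Here the saddle point carries a barrier of 0.7 kcal/mol in electronic energy above the separated molecules at B3LYP-D3(BJ)/6-31G(d)//B3LYP-D3(BJ)/def2-SVP in the gas phase, and beside it stands a barrier of 8.1 kcal/mol in electronic energy above the complex of the two partners at B3LYP-D3(BJ)/6-31G(d)//B3LYP-D3(BJ)/def2-SVP in the gas phase. One caution: in a basis of this size each partner borrows the other's basis functions once the two are close, which lowers the complex and the transition state by a few kcal/mol against the separated molecules (basis-set superposition). One single point is left. For that one, the saddle point carries a barrier of 5.3 kcal/mol in electronic energy above the separated molecules at B3LYP-D3(BJ)/def2-TZVP//B3LYP-D3(BJ)/def2-SVP in the gas phase.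

Now the whole step, from the two partners to the product `CCOc1cc(=O)cc(-c2ccccc2)o1`. The level of the optimisation gives a -74.1 kcal/mol reaction energy in electronic energy between the separate, relaxed molecules of the two sides at B3LYP-D3(BJ)/def2-SVP in the gas phase. Next in line stands a -75.7 kcal/mol reaction energy in electronic energy between the separate, relaxed molecules of the two sides at B3LYP-D3(BJ)/6-31G(d)//B3LYP-D3(BJ)/def2-SVP in the gas phase. The last entry in my notes is a -66.6 kcal/mol reaction energy in electronic energy between the separate, relaxed molecules of the two sides at B3LYP-D3(BJ)/def2-TZVP//B3LYP-D3(BJ)/def2-SVP in the gas phase.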